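Exam question: for the step `C[Si](C)(C)C[N+:10](=[CH2:4])[CH-:3]/[CH:2]=[CH:9]\[CH3:7]>>C[Si](C)(C)C[N:10]([CH3:4])/[CH:3]=[CH:2]\[CH:9]=[CH2:7]`, which bonds change, what does the transition state look like, and how high is the barrier?

In the reactant, N10 bears the formal positive charge and three carbon groups: the methylene C4, double-bonded to it; a trimethylsilylmethyl group; and C3, which bears the formal negative charge. C3 is bonded to C2, C2 is double-bonded to C9, and C9 carries the methyl carbon C7, which holds H7. In the product, N10 is neutral: C4 has become a methyl group, the trimethylsilylmethyl group stays in place, and C3 starts a chain of two double bonds that ends at the methylene C7.

The step drawn here, read from left to right, is a [1,6] shift of hydrogen from a methyl group, cis to the dipole on the far carbon of the vinyl group, to the methylene end of a vinyl azomethine ylide, giving an N-methyl-1-aminodiene.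

Reading the two drawings against each other, H7-C4 forms and H7-C7 breaks. The double bonds shift as well: C7-C9 rises to a double bond, C2-C3 rises to a double bond, C9-C2 drops to a single bond, and N10-C4 drops to a single bond.

What, then, does the saddle point between these structures look like? The optimised geometry has H7-C4 at 1.51 Å and H7-C7 at 1.29 Å at the transition state, and the motion across it is a single imaginary frequency of 1004i cm-1.

The bond orders are of Wiberg's kind, in the IAO basis and the charges are IAO charges, at B3LYP-D3(BJ)/def2-SVP.

Which of the two bonds to H7 has come further at the saddle point? The structure there has a bond order of 0.37 for H7-C4 at the transition state and a bond order of 0.57 for H7-C7. As fractions of the whole change, H7-C4 stands at 36% of its change in bond order, and H7-C7 stands at 37% of its change in bond order. H7-C7 and H7-C4 are about equally far along at the transition state.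

And the chain between the two ends? Its three bonds show a bond order of 1.30 for C7-C9 at the transition state, a bond order of 1.40 for C2-C3 and a bond order of 1.48 for C9-C2. On the nitrogen side, the same structure has a bond order of 1.23 for N10-C4.

Does H7 carry charge of its own across the gap? The calculation has H7 with a charge of 0.12 e at the reactant end of the path and H7 with a charge of 0.13 e at the transition state. The carbon that H7 leaves shows C7 with a charge of -0.38 e at the reactant end of the path and C7 with a charge of -0.37 e at the transition state.

Where between reactant and product does the saddle point lie? The transition state is early. In how many stages does the path run? Along the path the bonds change in one stage.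

That leaves the energies. Here the level is PBE0-D3(BJ)/def2-TZVP//B3LYP-D3(BJ)/def2-SVP in the gas phase, energies are told in electronic energy and a barrier is measured from the reactant at its lowest located minimum, save where something else is named.

How high is the climb? The hydrogen shift has to pass a barrier that comes to 6.8 kcal/mol in electronic energy above the reactant at its lowest located minimum at PBE0-D3(BJ)/def2-TZVP//B3LYP-D3(BJ)/def2-SVP in the gas phase.

Where does the step end? The calculation arrives at a reaction energy of -18.9 kcal/mol in electronic energy between the reactant and the product, each at its lowest located minimum at PBE0-D3(BJ)/def2-TZVP//B3LYP-D3(BJ)/def2-SVP in the gas phase.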